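What is the barrier of this reaction in each kind of energy, and what margin do I keep on a further reaction of its class?

Let us take it slowly and read the groups off the drawing: in `COC(=O)[C:10]1=[C:11](C(C)=O)[C@H:8]2[CH:7]=[CH:6][C@@H:4]1[CH2:9][CH2:2]2>>COC(=O)[c:10]1[c:11](C(C)=O)[cH:8][cH:7][cH:6][cH:4]1.[CH2:9]=[CH2:2]`, a methyl ester group stands on C10 and an acetyl group on C11.

As drawn, from left to right, this step is a retro-Diels-Alder loss of an alkene from a bicyclooctadiene to an arene.

Look at the bicyclooctadiene on the left. It has two bridgehead carbons, C8 and C4, each bearing one hydrogen and no other substituent. Three bridges join them. One bridge is the pair C11 and C10, linked by a double bond and carrying both substituents, with C11 bonded to C8 and C10 bonded to C4. Another bridge is the pair C7 and C6, also linked by a double bond, each bearing one hydrogen, with C7 bonded to C8 and C6 bonded to C4. The remaining bridge is the saturated pair C2 and C9, two methylene carbons, with C2 bonded to C8 and C9 bonded to C4. The two unsaturated bridges and the bridgeheads make up a six-membered ring in the reactant, with two double bonds in it.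

Now the bonds. Two single bonds break, C8-C2 and C4-C9: these are the two bonds that tie the saturated bridge to the bridgeheads. Nothing forms between atoms that were unbonded in the reactant. C9-C2 rises to a double bond in the same step, and C2 and C9 end as ethene, `C=C`, with a methylene end on each side. C8-C11, C8-C7, C10-C4 and C4-C6, single as drawn, gain double-bond character. C11-C10 and C6-C7, double as drawn, become bonds of the new arene ring.

That ring is what is new in `COC(=O)[c:10]1[cH:4][cH:6][cH:7][cH:8][c:11]1C(C)=O`: its six carbons are C4, C6, C7, C8, C11 and C10, with the ester group on C10, the acetyl group on C11 and one hydrogen on each of the other four.

Both barriers count from the reactant at its lowest located minimum, at B3LYP-D3(BJ)/def2-SVP, with geometries and harmonic frequencies of that level, as an ideal gas at 298.15 K and 1 atm; in this class one molecule passes through the saddle point. The Gibbs free energy of activation is the electronic barrier plus the changes in zero-point energy and thermal enthalpy, plus the entropy term, which is minus the temperature times the change in entropy. 28.9 kcal/mol in electronic energy, 26.1 kcal/mol in free energy: a correction of -2.8 kcal/mol. By itself the entropy term is -0.4 kcal/mol: on one molecule's way to the saddle point, translation and nearly all rotation stay as they were. In the 113 reactions counted for this class the median correction is -3.0 kcal/mol, four in five from -3.4 kcal/mol to -2.7 kcal/mol; here it lies inside that range. Among these reactions a correction of -3.0 kcal/mol brought the electronic barrier to the one in free energy, within a margin of 0.4 kcal/mol, in at least four cases in five. 28.9 kcal/mol less 3.0 kcal/mol leaves 25.9 kcal/mol; computed: 26.1 kcal/mol; the gap, 0.2 kcal/mol, lies inside the margin.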